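Start with the groups on the reacting atoms in `c1ccc(O[C:2]#[C:1][CH2:5][O:7][CH:6]=[CH2:3])cc1>>c1ccc(O[C:2]([CH2:3][CH:6]=[O:7])=[C:1]=[CH2:5])cc1`. You find a phenoxy group on C2, one end of the carbon-carbon triple bond C1-C2. The other end, C1, carries no group beyond the methylene carbon C5, and C5 bears the ether oxygen O7. O7 is joined in turn to a vinyl group, in which C6 has one hydrogen and C3 is a terminal methylene. The step drawn here, read from left to right, is a propargyl Claisen-type [3,3]-sigmatropic rearrangement to an allene.

So what changes? Read the reactant as a chain of six atoms: C2, C1, C5, O7, C6, C3, with C2 and C3 at its two ends. One bond forms: C3-C2, and it joins those two ends. One bond breaks: O7-C5, the link between the ether oxygen and the methylene carbon. What about the four bonds that remain in the chain? Each of them changes its order. C6-O7 rises to a double bond, and C5-C1 rises to a double bond. C3-C6 drops to a single bond, and C1-C2 drops from a triple bond to a double bond. Where is the ring? At the saddle point, these six reacting atoms form a ring. The phenyl group stays as drawn, with none of its bonds on the list of changes.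

What is new in `[CH2:5]=[C:1]=[C:2]([CH2:3][CH:6]=[O:7])Oc1ccccc1`? You now have an aldehyde group, in which C6 keeps its hydrogen, and an allene running C2, C1, C5. C2 keeps the phenoxy group and now also bears C3, a methylene carbon that links it to the aldehyde carbon C6, and C5 is a terminal methylene.

Barriers from the reactant at its lowest located minimum, in electronic energy, in the gas phase, on geometries optimised at B3LYP-D3(BJ)/def2-SVP. Between B3LYP/def2-SVP and B3LYP-D3(BJ)/def2-SVP this step's barrier moves by -2.0 kcal/mol: from 27.6 kcal/mol to 25.6 kcal/mol. The 112 steps of its class computed alike show -2.3 kcal/mol in the median for that change, eight of ten between -3.9 kcal/mol and -1.1 kcal/mol: this step lies inside that span. Add the class's median to a barrier at B3LYP/def2-SVP: in eight of ten or more of these steps the sum lay within 1.6 kcal/mol of the barrier at B3LYP-D3(BJ)/def2-SVP; on a next step of the class allow for as much. This step's own sum, 25.3 kcal/mol, misses its barrier at B3LYP-D3(BJ)/def2-SVP by 0.3 kcal/mol: within the allowance; with nothing added the two barriers lie 2.0 kcal/mol apart; this step is itself among the 112 steps counted.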